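Which bonds change in the step `O=[S:7]1(=O)[CH2:3][CH:6]=[CH:2][CH:4]=[C:5](Cl)[CH2:8]1>>O=[S:7]=O.Cl[C:5](/[CH:4]=[CH:2]\[CH:6]=[CH2:3])=[CH2:8]`, what is each molecule on its two sides, and where does this step stand in its class?

C3-S7 breaks and C8-S7 breaks; C3-C6 rises to a double bond, C2-C4 rises to a double bond and C5-C8 rises to a double bond; C6-C2 drops to a single bond and C4-C5 drops to a single bond. As drawn, from left to right, this step is a cheletropic loss of sulfur dioxide from a 2,7-dihydrothiepine 1,1-dioxide to a hexa-1,3,5-triene whose middle double bond is cis along the chain.

The reactant, `O=[S:7]1(=O)[CH2:3][CH:6]=[CH:2][CH:4]=[C:5](Cl)[CH2:8]1`, is one ring of seven atoms: a sulfur and six carbons. S7 carries two oxygens, each drawn with a double bond, and its two ring neighbours are the methylene carbons C3 and C8. Four carbons link these two: C6, C2, C4 and C5. C6, C2 and C4 bear one hydrogen each, and C5 bears the chlorine. The product side holds two separate molecules. One is sulfur dioxide, `O=[S:7]=O`, in which S7 is bonded to its two oxygens alone. The other is the open chain `[CH2:3]=[CH:6]/[CH:2]=[CH:4]\[C:5](=[CH2:8])Cl`, whose six carbons run C8, C5, C4, C2, C6, C3, with C8 and C3 as its methylene ends.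

Each reaction energy is taken between the separate, relaxed molecules of the two sides; all energies are electronic energies in the gas phase; both levels are run on one set of geometries, from B3LYP-D3(BJ)/def2-SVP. This step's reaction energy reads 3.4 kcal/mol at B3LYP/def2-SVP and 12.6 kcal/mol at B3LYP-D3(BJ)/def2-SVP, a shift of +9.2 kcal/mol. For this class (137 counted steps), the shift has its median at +8.9 kcal/mol; +8.4 kcal/mol to +9.9 kcal/mol holds eight of ten; this step is among those counted and lies inside that span. For a further step in this class, add 8.9 kcal/mol to the value at B3LYP/def2-SVP, and the result estimates that step's reaction energy at B3LYP-D3(BJ)/def2-SVP; 1.0 kcal/mol is the margin, as far as that span reaches from the median; what the margin covers is the shift's spread among the counted steps, not the error of either level. For this step the rule yields 3.4 kcal/mol plus 8.9 kcal/mol, that is 12.3 kcal/mol; at B3LYP-D3(BJ)/def2-SVP the calculation gives 12.6 kcal/mol; the two values lie 0.3 kcal/mol apart, inside the margin. With the geometries unchanged, a better level, ωB97M-V/def2-TZVP, gives this step a reaction energy of +21.6 kcal/mol.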